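Let us begin with what the forecaster could see, and what not. It had the drawn structures, the list of bonds that change, and the question; no number of the calculation was in front of it. You have the same view for the moment. The two molecules are `N[CH:5]=[O:7]` and `C=[C:9](O)[OH:2]`, and the product is `C=[C:9](O)[O:7][C@H:5](N)[OH:2]`. To fix the names, partner A is `N[CH:5]=[O:7]`, which bears C5 and O7, and partner B is `C=[C:9](O)[OH:2]`, which bears O2 and C9. What has to happen? O2-C5 forms and C9-O7 forms. C9-O2 breaks. The four labelled atoms close a ring of four at the transition state.

How did the forecaster go on from there? The forecaster pictured all the bond changes as one motion through that ring. It reasoned that an exchange of one oxygen for another across four centres is awkward for the orbitals, so the climb should be that of a thermal metathesis. Some relief was expected from the amino group on C5, which was thought to push electron density onto O7. The forecaster thought that the second hydroxyl group and the vinyl group would steady positive character at C9 as O2 leaves, but it was mistaken about the vinyl group: C9 is itself a carbon of the double bond, so a charge there gets no allylic stabilisation. The forecaster judged the product to be without special stabilisation, so it expected a step near thermoneutral and a saddle point in the middle of the path. Both new bonds should then be partly made, and the forecaster expected the one to C5 to be the shorter, since it thought C5 the most electrophilic site.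

Now to the optimised saddle point, geometry to begin with. How long is the new bond to the carbonyl carbon there? The structure has O2-C5 at 1.64 Å at the transition state. The forecast of 1.88 Å for O2-C5 came out 0.24 Å too long. And the bond from the carbonyl oxygen to partner B? Here you find C9-O7 at 1.79 Å. For this second distance, the forecast of 2.02 Å for C9-O7 came out 0.23 Å too long. The departing bond stands beside it: C9-O7 at the transition state, 1.79 Å, and C9-O2, 1.78 Å, are about the same.

How far have the bonds come? A convention is needed for that question: by bond order is meant the Wiberg bond order in the IAO basis, by charge the IAO charge, at B3LYP-D3(BJ)/def2-SVP. Counted that way, the three forming and breaking bonds have made 53% of their change in bond order on average at the transition state. On where the saddle point lies along the path, the blind forecast that the transition state would be central holds: the saddle point is central.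

What does it cost to bend the two molecules into this ring? Energies need their convention too: the level is ωB97M-V/def2-TZVP//B3LYP-D3(BJ)/def2-SVP in the gas phase and the energies are given in electronic energy, unless something else is named; a barrier is counted from the complex of the two partners. Split into parts, the 24.1 kcal/mol of electronic energy to distort partner A, the 51.8 kcal/mol of electronic energy to distort partner B and the electronic interaction energy of -10.4 kcal/mol between them add up to the barrier of 65.5 kcal/mol in electronic energy above the separated molecules at B3LYP-D3(BJ)/def2-SVP in the gas phase. That leaves the height of the climb from the complex, for which the calculation gives a 78.7 kcal/mol barrier in electronic energy above the complex of the two partners at ωB97M-V/def2-TZVP//B3LYP-D3(BJ)/def2-SVP in the gas phase. The blind forecast of 41.0 kcal/mol for the barrier in electronic energy above the complex of the two partners at ωB97M-V/def2-TZVP//B3LYP-D3(BJ)/def2-SVP in the gas phase came out 37.7 kcal/mol too low.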